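Question: for the reaction `CCOC(=O)[C:8]#[CH:5].C[S:1][OH:2]>>CCOC(=O)/[CH:8]=[CH:5]/[S@@:1](C)=[O:2]`, where on the path does the transition state lie, and how do the bonds change along that path?

Answer: at the reactant end of the path stand the alkyne `CCOC(=O)[C:8]#[CH:5]` and the sulfenic acid `C[S:1][OH:2]`. In the alkyne, C5 carries a hydrogen atom and is joined by a triple bond to C8, and C8 carries the ester group. In the sulfenic acid, S1 carries a methyl group and O2, and O2 carries H2. S1 and H2 thus come from one partner, and C5 and C8 from the other. The product `CCOC(=O)/[CH:8]=[CH:5]/[S@@:1](C)=[O:2]` has C5 joined to S1 and still bearing its hydrogen atom, C8 bearing the former H2 and the ester group, and O2 bonded to S1 alone, by a double bond as drawn. Two bonds form, C8-H2 and C5-S1, and one breaks, O2-H2. C8-C5 is drawn as a triple bond in the alkyne and as a double bond in the product. As drawn, from left to right, this step is a syn addition of a sulfenic acid to an alkyne over five centres, giving the vinyl sulfoxide.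

Three things are left to the calculation: the place of the transition state, its height, and how the three bonds relate to one another. For the energies, here the level is B3LYP-D3(BJ)/def2-SVP in the gas phase, energies are told in electronic energy and a barrier is measured from the complex of the two partners, save where something else is named. For the bonds, charges are IAO charges and bond orders are Wiberg bond orders in the IAO basis. The path has a single stage.

Where does the transition state lie? In the calculation, 45% of the stretch of the path in which the bonds change lies before the transition state. How far have the three bonds changed at that point? At the transition state the three forming and breaking bonds stand, on average, at 33% of their change in bond order; under 40% counts as early and over 60% as late, so it is early; the per cent of the stretch measures something else, the place on the way. Which bond stands further along there, C5-S1, C8-H2 or O2-H2? C5-S1 is further along than C8-H2 at the transition state, and at the transition state, C5-S1 is further along than O2-H2.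

How high is the transition state? It carries a barrier of 13.5 kcal/mol at B3LYP-D3(BJ)/def2-SVP in the gas phase, in electronic energy, above the complex of the two partners. Next to that comes a barrier of 13.5 kcal/mol at ωB97M-V/def2-TZVP//B3LYP-D3(BJ)/def2-SVP in the gas phase, in electronic energy, above the complex of the two partners.

H2 has to pass from O2 to C8, and S1 has to bond to C5. At these atoms, once 50% of the stretch of the path in which the bonds change lies behind, the electronic energy at B3LYP-D3(BJ)/def2-SVP in the gas phase has come to 13.3 kcal/mol above the complex of the two partners; C8-H2 measures 1.53 Å (bond order 0.30), C5-S1 measures 2.19 Å (0.54), O2-H2 measures 1.12 Å (0.56). Do C8-H2 and O2-H2 change one after the other, or together? Along the path C8-H2 and O2-H2 change together.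

The atoms to look at next are again H2 and S1. Around them, once 98% of the stretch of the path in which the bonds change lies behind, the electronic energy at B3LYP-D3(BJ)/def2-SVP in the gas phase has come to 11.9 kcal/mol below the complex of the two partners; C8-H2 measures 1.11 Å (bond order 0.86), C5-S1 measures 1.85 Å (0.84), O2-H2 measures 1.98 Å (0.05). At 98% of that stretch the path is not yet at its end: the energy there lies 9.8 kcal/mol above the minimum at the product end of the path. The step has a reaction energy of -21.7 kcal/mol at B3LYP-D3(BJ)/def2-SVP in the gas phase, in electronic energy, between the minima at the two ends of the path. Oxidised sulfur needs a larger basis than def2-SVP. B3LYP-D3(BJ)/def2-SVP puts this step's reaction energy too high: on the same geometries ωB97M-V/def2-TZVP gives -31.5 kcal/mol.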